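Read from `c1coc([C:6]#[CH:3])c1.C[BH:5]C>>C[B:5](C)/[CH:3]=[CH:6]/c1ccco1`, two bonds have to be made, C3-B5 and C6-H5, and one has to be broken, B5-H5. As drawn, from left to right, this step is a hydroboration of an alkyne by a free monomeric borane, boron and hydrogen adding to one side over four centres. The alkyne `[CH:3]#[C:6]c1ccco1` is terminal: C3 carries a hydrogen atom and is triply bonded to C6, and C6 carries a furan ring, a five-membered ring with one oxygen atom, through the ring carbon next to that oxygen. The borane `C[BH:5]C` has three substituents on B5: two methyl groups and H5. Each carbon of the triple bond takes one new partner: the terminal carbon C3 takes boron, and the ring-bearing carbon C6 takes the hydrogen H5 from boron. In the product `C[B:5](C)/[CH:3]=[CH:6]/c1ccco1`, C3-C6 is drawn as a double bond. C3 now bears the dimethylboryl group and its own hydrogen, C6 bears the furan ring and the former H5, and the boryl group and the ring stand on opposite sides of the double bond. The geometries come from B3LYP-D3(BJ)/def2-SVP; the barriers, electronic energies in the gas phase, count from the separated molecules. 2.2 kcal/mol at B3LYP-D3(BJ)/def2-SVP, 6.0 kcal/mol at B3LYP-D3(BJ)/def2-TZVP: this step's barrier moves by +3.8 kcal/mol between the two. Among the 67 steps of its class computed alike the median move is +4.1 kcal/mol; between +3.5 kcal/mol and +5.6 kcal/mol lie eight of ten: this step lies inside that span. The barrier at B3LYP-D3(BJ)/def2-TZVP of a next step computed alike is estimated by its barrier at B3LYP-D3(BJ)/def2-SVP with the class's median added, give or take 1.5 kcal/mol: in the class itself that held for eight of ten or more of the steps. If nothing is added, this step's barrier at B3LYP-D3(BJ)/def2-SVP is 3.8 kcal/mol off the one at B3LYP-D3(BJ)/def2-TZVP; the sum with the median, 6.3 kcal/mol, is 0.3 kcal/mol off, within the allowance. This step is one of the 67 steps counted.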